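The question is how high the barrier of this step is, given that one saddle point can be quoted as several different numbers. In `CC[C:6]#[N+:9][O-:7]` an ethyl group sits on C6, C6 is triple-bonded to N9, and N9 is joined to O7; N9 carries the positive formal charge and O7 the negative one. In `C[C:5](c1ncco1)=[S:8]` C5 carries a methyl group and an oxazole ring and is double-bonded to S8. The product drawn is `CC[C:6]1=[N:9][O:7][C@:5](C)(c2ncco2)[S:8]1`. Two bonds form, C6-S8 and O7-C5, and a ring of five atoms closes: C6, N9, O7, C5 and S8. S8-C5 drops to a single bond, and C6-N9 drops to a double bond.

As drawn, from left to right, this step is a 1,3-dipolar cycloaddition of a nitrile oxide to a thiocarbonyl group.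

How high does the saddle point stand, in which kind of energy, and counted from which starting point? Energies are given in electronic energy at ωB97M-V/def2-TZVP//B3LYP-D3(BJ)/def2-SVP in the gas phase and a barrier is counted from the separated molecules, unless something else is named. On that convention the step has a barrier that comes to 3.5 kcal/mol above the separated molecules, in electronic energy at ωB97M-V/def2-TZVP//B3LYP-D3(BJ)/def2-SVP in the gas phase. The first entry in the series of energies beyond this one is a barrier that comes to 4.0 kcal/mol above the separated molecules, in electronic energy with zero-point energy at ωB97M-V/def2-TZVP//B3LYP-D3(BJ)/def2-SVP in the gas phase. Next comes a barrier that comes to 3.7 kcal/mol above the separated molecules, in enthalpy at ωB97M-V/def2-TZVP//B3LYP-D3(BJ)/def2-SVP in the gas phase.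

The free energy of activation is the difference in Gibbs energy between the transition state and the starting point, each taken in its standard state. For this saddle point the calculation gives a barrier that comes to 17.0 kcal/mol above the separated molecules, in free energy (harmonic, 1 atm) at ωB97M-V/def2-TZVP//B3LYP-D3(BJ)/def2-SVP in the gas phase. The treatment of the low modes is the next thing to vary, and here the step has a barrier that comes to 17.7 kcal/mol above the separated molecules, in free energy (low modes after Grimme, 1 atm) at ωB97M-V/def2-TZVP//B3LYP-D3(BJ)/def2-SVP in the gas phase. The standard state comes after that, with a barrier that comes to 15.1 kcal/mol above the separated molecules, in free energy (harmonic, 1 M) at ωB97M-V/def2-TZVP//B3LYP-D3(BJ)/def2-SVP in the gas phase. The same standard state with the other treatment of the low modes brings a barrier that comes to 15.8 kcal/mol above the separated molecules, in free energy (low modes after Grimme, 1 M) at ωB97M-V/def2-TZVP//B3LYP-D3(BJ)/def2-SVP in the gas phase.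

From where is the barrier counted? Up to here the zero has been the separated molecules. The two partners also form a complex, and with that zero the saddle point stands at a barrier that comes to 10.4 kcal/mol above the complex of the two partners, in electronic energy at ωB97M-V/def2-TZVP//B3LYP-D3(BJ)/def2-SVP in the gas phase. The same complex as zero leads to a barrier that comes to 11.3 kcal/mol above the complex of the two partners, in free energy (low modes after Grimme, 1 M) at ωB97M-V/def2-TZVP//B3LYP-D3(BJ)/def2-SVP in the gas phase. Two zeros now stand side by side, and the distance between them is a question of its own. Counted from the complex of the two partners the barrier in electronic energy at B3LYP-D3(BJ)/def2-SVP in the gas phase is 9.8 kcal/mol higher than counted from the separated molecules. The depth of the complex is no sharp number here: in a double-zeta basis close partners borrow each other's basis functions, and that lowers both the complex and the transition state by a few kcal/mol against the separated molecules.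

Where does the step lead? The step has a reaction energy that comes to -24.8 kcal/mol between the minima at the two ends of the path, in electronic energy at B3LYP-D3(BJ)/def2-SVP in the gas phase. The path shows a reaction energy that comes to -36.5 kcal/mol between the minima at the two ends of the path, in electronic energy at ωB97M-V/def2-TZVP//B3LYP-D3(BJ)/def2-SVP in the gas phase.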